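What can be said about this barrier before anything is computed for this molecule? Start with the drawings. The reactant is `N/[CH:7]=[CH:2]\C[C:1](=O)[NH2:6]`, an open chain. At one end sits a primary amide, carbon C1 carrying the nitrogen N6. At the other end sits a carbon-carbon double bond between C2 and C7, with a second amino group on C7. One methylene carbon separates C1 from C2.

The product is `N[CH:7]([C@H:2]1C[C:1]1=O)[NH2:6]`. C1 is now joined to C2, and with the methylene carbon between them a three-membered ring results, which keeps the oxygen on C1. The nitrogen N6 has left C1 and stands on C7, so that C7 bears two amino groups. Read as bonds: C1-C2 forms, N6-C7 forms, C1-N6 breaks, and C7-C2 drops to a single bond. The reacting atoms C1, C2, C7 and N6 form a ring of four atoms at the transition state.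

Are there relatives of this rearrangement to lean on?

The class is defined by the bonds that form, break and change their bond order (C1-C2 and N6-C7 form, C1-N6 breaks, and C7-C2 changes its bond order), by one reactant molecule and by the RGD1 data set, computed anew at B3LYP-D3(BJ)/def2-SVP; nothing else is shared by rule. The numbers of the class are counted over the 32 reactions of this class from the RGD1 data set that we have computed anew, each with a path of our own that joins its two ends.

Before the energies, the convention: the level is ωB97M-V/def2-TZVP//B3LYP-D3(BJ)/def2-SVP in the gas phase and the energies are given in electronic energy, unless something else is named; a barrier is counted from the minimum at the reactant end of the path. The collected reactions give a median barrier of the class of 79.4 kcal/mol in electronic energy above the minimum at the reactant end of the path. Toward the upper end stands a 90th-percentile barrier of the class of 103.4 kcal/mol. The median is a number of the collection; it is not this reaction's barrier.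

What does that yield for the molecule at hand? Here the class card's estimate of 79.5 kcal/mol for the barrier in electronic energy above the minimum at the reactant end of the path at ωB97M-V/def2-TZVP//B3LYP-D3(BJ)/def2-SVP in the gas phase, made without this reaction, came out 3.5 kcal/mol too high. How far can such an estimate be trusted? The check on the card itself gives a mean absolute error of 11.9 kcal/mol for the card's own estimate of the barrier in electronic energy (the median of the other members), each member left out in turn, and for 16% of the members the left-out estimate lies within two kcal/mol of the calculated barrier.

Now the molecule's own numbers. For this rearrangement the calculation finds a 76.0 kcal/mol barrier in electronic energy above the minimum at the reactant end of the path at ωB97M-V/def2-TZVP//B3LYP-D3(BJ)/def2-SVP in the gas phase. The cyclopropanone product comes with a reaction energy of 42.8 kcal/mol in electronic energy between the minima at the two ends of the path at ωB97M-V/def2-TZVP//B3LYP-D3(BJ)/def2-SVP in the gas phase.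

How do the distances in the four-atom ring look? Among the relatives one finds a median N6-C7 length of 1.89 Å at the transition states of the class, with a 90th-percentile N6-C7 length of 2.05 Å, and a median C1-N6 length of 1.64 Å. The same trick of borrowing from the relatives can be tried bond by bond. For the ring-closing bond, the class card's estimate of 1.62 Å for C1-C2 at the transition state, made without this reaction, came out 0.45 Å too short. For the bond that takes up the nitrogen, the class card's estimate of 1.90 Å for N6-C7 at the transition state, made without this reaction, came out 0.21 Å too long. For the bond that gives it up, the class card's estimate of 1.66 Å for C1-N6 at the transition state, made without this reaction, came out 0.11 Å too long. The optimised saddle point of this reaction has 2.07 Å for C1-C2 and 1.69 Å for N6-C7 and 1.55 Å for C1-N6 at the transition state.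

Which of the changing bonds has come further there? A word on the yardstick: by bond order is meant the Wiberg bond order in the IAO basis, at B3LYP-D3(BJ)/def2-SVP. On that measure, at the transition state, N6-C7 is further along than C1-C2, and N6-C7 is further along than C1-N6 at the transition state. For the remaining pair, C1-N6 and C1-C2 are about equally far along at the transition state. As to where the saddle point lies along the path, this is a central transition state.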